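The bonds to make and break, named by label, come from this drawing: `C[N:9]=[N+:4]=[N-:3].C[C:1]#[C:5]c1ccccc1Cl>>C[n:9]1[n:4][n:3][c:1](C)[c:5]1-c1ccccc1Cl`. The step drawn here, read from left to right, is a 1,3-dipolar cycloaddition of an azide to an alkyne. N9-C5 forms and N3-C1 forms; these are the two new bonds, and no bond breaks. The azide `C[N:9]=[N+:4]=[N-:3]` is methyl azide: N9 carries the methyl group, N4 is the middle nitrogen with the formal plus charge, and N3 is the terminal nitrogen with the formal minus charge. N9-N4 and N4-N3 are both drawn as double bonds there. In the alkyne `C[C:1]#[C:5]c1ccccc1Cl`, C1-C5 is drawn as the triple bond. C1 carries a methyl group, and C5 carries a phenyl ring with a chlorine on the ring carbon next to the point of attachment. The product `C[c:1]1[n:3][n:4][n:9](C)[c:5]1-c1ccccc1Cl` is a neutral five-membered ring of N9, N4, N3, C1 and C5. The methyl group on N9 and the chlorophenyl group on C5 stand on neighbouring ring atoms, and the methyl-bearing C1 is bonded to N3. Each barrier stands above the separated molecules; no structure was relaxed in a solvent model: each such model acts on the gas-phase geometries as they are; the barriers told here are electronic energies, all at B3LYP-D3(BJ)/def2-SVP. In the gas phase this step's barrier is 13.7 kcal/mol; in a conductor-like polarizable continuum model of toluene it is 15.2 kcal/mol; that makes a shift of +1.5 kcal/mol. With 486 steps of this class counted, a median shift of +1.1 kcal/mol is found, and a span of +0.6 kcal/mol to +1.7 kcal/mol for eight of ten; this step belongs to those counted and lies within that span. When a further step of the class is taken up, the class's rule gives that step's barrier in the conductor-like model of toluene as the one in the gas phase plus 1.1 kcal/mol, the margin being 0.6 kcal/mol (so far does the span reach from its median); the margin speaks of the shift alone and leaves open whether the continuum model is right; the margin of this class is larger than half of its median shift (0.6 kcal/mol against 1.1 kcal/mol): in eight of ten counted steps the barrier shifts the same way, by +0.6 kcal/mol at one end and +1.7 kcal/mol at the other. For the step at hand, 13.7 kcal/mol plus 1.1 kcal/mol gives 14.8 kcal/mol, while the conductor-like model of toluene gives 15.2 kcal/mol, and that leaves 0.4 kcal/mol, inside the margin; with nothing added the gap would be 1.5 kcal/mol.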